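`[CH:8]#[N+:2][CH2-:4].COCC[C:6]#[CH:9]`

Student: How do I follow this nitrile ylide and this alkyne along the path from the two partners to the ring, and how high is the climb?

Tutor: Start with the bonds that have to be made, C8-C6 and C4-C9, in the reaction as drawn: `[CH:8]#[N+:2][CH2-:4].COCC[C:6]#[CH:9]>>COCC[C:6]1=[CH:9][CH2:4][N:2]=[CH:8]1`. Nothing in the drawing has to be broken outright, and C6-C9 is drawn triple on one side and double on the other.

Take the partners one at a time. The first, `[CH:8]#[N+:2][CH2-:4]`, is a chain of three heavy atoms, C8, N2 and C4, with a formal plus charge on N2 and a formal minus charge on C4. C8 is tied to N2 by a triple bond, and C4 bears two hydrogens. The second, `COCC[C:6]#[CH:9]`, brings C6 and C9, joined by a triple bond. C6 bears the methoxyethyl chain, and C9 bears one hydrogen.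

The product `COCC[C:6]1=[CH:9][CH2:4][N:2]=[CH:8]1` has a five-membered ring. Walking round it, you pass C6, C9, C4, N2 and C8, and then you are back at C6. N2 and C8 are drawn with a double bond there, N2 and C4 with a single one, and the two formal charges are gone.

As drawn, from left to right, this step is a 1,3-dipolar cycloaddition of a nitrile ylide to an alkyne.

The numbers come with two conventions. Here, energies are given in electronic energy at B3LYP-D3(BJ)/def2-SVP in the gas phase, unless something else is named, and a barrier is counted from the complex of the two partners. Also, the bond orders are of Wiberg's kind, in the IAO basis. Along the path the bonds change in one stage.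

Three things stay open, and we take them along the path, from the reactant end onward. Where does the transition state lie? The transition state comes at 27% of the stretch of the path in which the bonds change. Now look at the atoms C8, C6, C4 and C9: the point at 26% of the stretch of the path in which the bonds change has an electronic energy at B3LYP-D3(BJ)/def2-SVP in the gas phase of 12.6 kcal/mol above the complex of the two partners, with 2.47 Å for C8-C6 (bond order 0.20), 2.45 Å for C4-C9 (0.21).

How high is the barrier? The calculation gives a barrier of 12.6 kcal/mol above the complex of the two partners, in electronic energy at B3LYP-D3(BJ)/def2-SVP in the gas phase. Beside it stands a barrier of 13.8 kcal/mol above the complex of the two partners, in electronic energy at ωB97M-V/def2-TZVP//B3LYP-D3(BJ)/def2-SVP in the gas phase.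

Is this transition state early or late? Early or late is judged here by the bond orders: on average the two forming bonds have come 21% of their way at the transition state (early under 40%, late over 60%), which makes it early; the place on the way, in per cent of the stretch, is a second measure.

Then look again at C8-C6 and C4-C9: the point at 77% of the stretch of the path in which the bonds change has an electronic energy at B3LYP-D3(BJ)/def2-SVP in the gas phase of 37.5 kcal/mol below the complex of the two partners, with 1.87 Å for C8-C6 (bond order 0.84), 1.85 Å for C4-C9 (0.87). The point at 77% of that stretch is not the path's end: its energy stands 51.4 kcal/mol above the minimum at the product end of the path. The path has a reaction energy of -88.9 kcal/mol between the minima at the two ends of the path, in electronic energy at B3LYP-D3(BJ)/def2-SVP in the gas phase.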